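I begin with the drawing. `O=C1C[C@@H](c2c(Cl)c[cH:6][c:3](-[c:2]3[cH:7]ccc[c:8]3[Cl:5])[c:9]2[Cl:4])CC(O)=C1Sc1ccccc1Cl` I start at the far end, on the benzene ring with a chlorine beside its sulfur link. That sulfur sits on a carbon of a cyclohexene ring, between a ketone carbon and an enol carbon bearing a hydroxyl. I walk round that ring, past a methylene, to the methine carbon. A benzene ring hangs from that methine, and it carries a chlorine on the side away from C3. I keep walking and reach C3. The bond C2-C3 leads across to the last ring, another benzene ring. That bond is my moving part. No bond forms or breaks: this is a biaryl-type turn through the plane. Next to the axis, C8 bears a chlorine, C7 bears a hydrogen, C9 bears a chlorine and C6 bears a hydrogen. Going through the plane brings C8 past C6 and C7 past C9. I hold that route in mind. The passage with C8 facing C9 was not computed.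

The forecaster read the drawing as a biaryl with a chlorine and a hydrogen flanking the axis on each ring, and reasoned that the ring planes would sit far from coplanar at the start, with the chlorines on opposite faces. A little conjugation across the bond and weak contact between each chlorine and the other ring seemed likely to hold the twist somewhat below a right angle. The forecaster judged this flat passage the kinder of the pair, as the chlorines avoid each other, yet saw chlorine passing hydrogen on both edges at once, which would force the central bond to stretch, the rings to bend in-plane and the chlorines to bow out of plane. Cl4 looked less free to retreat, as the neighbouring ring carbon carried the bulky cyclohexene-type substituent, and that stiffness was thought to add a little to the cost. The sulfur-linked aryl group and the enol seemed too distant to matter beyond small relaxation. Regained conjugation was expected to offset the strain slightly, and the forecaster settled on a moderate barrier, above that of the parent without the neighbouring substituent.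

Behind both geometries and energies stands the neural network potential OrbMol v2. How do the rings sit along the path? At the start the angle between the two ring planes is about 80°, at the saddle point 2°, at the end about 80°. The guess for the twist at the start, 75°, lay about 5° too narrow. At the saddle point the torsion angle C8-C2-C3-C9 comes to -176°. What happens at the hinge? C2-C3 is 1.49 Å at the start, 1.52 Å at the saddle and 1.49 Å at the end. The angle C8-C2-C3 moves from 122° through 126° in the transition structure to 122°. How tight do the edges get? Where C8 passes C6, Cl5···H6 closes to 2.16 Å at the saddle point. On the edge where C7 faces C9, the closest contact at the transition state is H7···Cl4 at 2.16 Å. The potential was fitted to ωB97M-V with def2-TZVPD. Now I turn to the cost. Energies are gas-phase electronic energy, counted from the starting form. The path takes a climb of 23.0 kcal/mol to the saddle point. One starting conformer underlies the barrier. End minus start comes to 0.1 kcal/mol, and the two count as level. For the barrier the guess stood at 15.0 kcal/mol, 8.0 kcal/mol too low.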